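Let us start from what is drawn. The reaction is `C=C/[CH:1]=[N+:9](/C)[CH2-:2].CO[C:4]#[CH:7]>>C=C[C@H:1]1[N:9](C)[CH2:2][C:4](OC)=[CH:7]1`. On one side stands `C=C/[CH:1]=[N+:9](\[CH2-:2])C`: C1 carries a vinyl group, C2 is a methylene end, and N9 between them carries a methyl group. On the other side stands `[CH:7]#[C:4]OC`, where C4 bears the methoxy group and C7 bears only hydrogen. Two bonds form, C1-C7 and C2-C4, and a five-membered ring closes through N9.

Our second reaction is the same in every atom but one: the alkyne is `[CH:7]#[C:4]SC`, with the methylthio group on C4. The one change sits on C4, an atom that gains a bond, and oxygen there gives way to sulfur.

What would we say from the structures alone? The forecaster reasoned that both alkynes would be poor partners for an electron-rich dipole. It argued that the barrier would hang on how well the alkyne accepts electron density and how the group on C4 copes with negative charge there. The forecaster thought that the methoxy group would push density onto the alkyne through a compact lone pair and would resist negative charge at C4. It reasoned that the methylthio group would donate less and would be more polarisable. It expected the empty orbital of that alkyne to sit lower and the forming C2-C4 bond to carry its charge more comfortably. The forecaster concluded that the methylthio member should have the lower barrier, and it guessed a size for the gap.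

The setting, unless another is named: electronic energy, ωB97M-V/def2-TZVP//B3LYP-D3(BJ)/def2-SVP, the gas phase, with a barrier measured from the separated molecules. The blind forecast that the methylthio member would have the lower barrier holds: the barrier in electronic energy above the separated molecules at ωB97M-V/def2-TZVP//B3LYP-D3(BJ)/def2-SVP in the gas phase for the methoxy member, 0.7 kcal/mol, is higher than that for the methylthio member, -2.1 kcal/mol. For the size of the gap, the blind forecast of 2.5 kcal/mol for the gap by which the methylthio member would lie below the other, both barriers taken in electronic energy above the separated molecules at ωB97M-V/def2-TZVP//B3LYP-D3(BJ)/def2-SVP in the gas phase, came out 0.3 kcal/mol too small, which counts as a hit. In the calculation, the barrier in electronic energy above the separated molecules at ωB97M-V/def2-TZVP//B3LYP-D3(BJ)/def2-SVP in the gas phase of the methylthio member lies 2.8 kcal/mol below that of the methoxy member.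

Now we look at each transition state. Charges are IAO charges and bond orders are Wiberg bond orders in the IAO basis, at B3LYP-D3(BJ)/def2-SVP. The group stands on C4. The bond to ask about next is C2-C4. C2-C4 at the transition state of the methylthio member, 2.46 Å, is longer than that bond at the transition state of the methoxy member, 2.33 Å. Across the alkyne stands C7, and its partner is C1. C1-C7 at the transition state of the methoxy member, 2.80 Å, is longer than that bond at the transition state of the methylthio member, 2.47 Å.

Inside each member we can now set the two distances side by side. C1-C7 at the transition state of the methoxy member, 2.80 Å, is longer than C2-C4, 2.33 Å, while C1-C7 at the transition state of the methylthio member, 2.47 Å, and C2-C4, 2.46 Å, are about the same. C2-C4 and C1-C7 are about equally far along at the transition state of the methylthio member. Along the path, the transition state is early in both members.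

Next we turn to the charges, starting on the carbon that bears the group. The charge on C4 at the transition state of the methylthio member, -0.24 e, is more negative than that at the transition state of the methoxy member, 0.12 e. At the terminal alkyne carbon, the charge on C7 at the transition state of the methoxy member, -0.37 e, is more negative than that at the transition state of the methylthio member, -0.28 e. Turning to the carbons of the other molecule, the two members are about the same in the charge on C1 and the charge on C2, all at the transition state.

Now the products. The reaction energy in electronic energy between the separate, relaxed molecules of the two sides at ωB97M-V/def2-TZVP//B3LYP-D3(BJ)/def2-SVP in the gas phase for the methylthio member, -84.7 kcal/mol, is higher than that for the methoxy member, -93.3 kcal/mol.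

Does the C1-C7 distance at the transition state go along with the barrier here?

In this pair the lower barrier in electronic energy above the separated molecules at ωB97M-V/def2-TZVP//B3LYP-D3(BJ)/def2-SVP in the gas phase goes with the shorter C1-C7 distance at the transition state.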